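A: The forecaster could see the structures, the bonds that change, the level and the medium, and it could see no number from the calculation. The step on its page is `CC/[C:5](=[N:8]\C1OCCO1)[N:7](C)[C:6](C)=O>>CC/[C:5]([N:8](C1OCCO1)[C:6](C)=O)=[N:7]\C`.

B: Name the step, then walk me through the atoms.

A: The step drawn here, read from left to right, is a 1,3-shift of an acyl group between the two nitrogens of an amidine.

A: On the left, C6 is the carbon of an acetyl group and sits on N7, and N7 also carries a methyl group. C5 carries the ethyl group and is double-bonded to N8. The molecule also holds a five-membered ring with two oxygens. That ring hangs on N8 through its carbon between the two oxygens. On the right, C6 sits on N8, next to the same ring, and the methyl group stays on N7. So C6-N7 breaks and C6-N8 forms, N7-C5 rises to a double bond, and C5-N8 drops to a single bond.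

B: What did the forecaster picture between those two ends?

A: The forecaster pictured a cyclic arrangement of N7, C5, N8 and C6. It pictured C6 as roughly tetrahedral and partially bound to both nitrogens at once. The forecaster expected the angles at C5 and C6 to be forced below their preferred values.

B: What should that do to the barrier?

A: The forecaster expected those angles to cost energy, with no solvent or second molecule to assist. It expected a barrier above that of a simple rotation and below a bond homolysis.

B: And the shape of the saddle point?

A: The forecaster reasoned that the step should be close to thermoneutral. It reasoned that the two partial bonds should involve equivalent types of nitrogen. From that it expected a central transition state. The forecaster expected both partial bonds to be stretched to roughly the same length. The forecaster reasoned that breaking C6-N7 should be marginally longer than forming C6-N8, since N8 should be the slightly weaker nucleophile.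

B: Enough of the forecast. Begin with the bond that has to go.

A: The optimised reactant has C6-N7 at 1.41 Å at the reactant end of the path. From there the path brings C6-N7 at 1.69 Å at the transition state. The forecast of 1.88 Å for C6-N7 turned out 0.19 Å too long.

B: And the bond that has to form?

A: The new bond stands as C6-N8 at 1.41 Å at the product end of the path. Back along the path lies C6-N8 at 1.72 Å at the transition state. The forecast of 1.84 Å for C6-N8 turned out 0.12 Å too long, which counts as a hit.

B: Now the bond orders. How far have the bonds come?

A: The charges are IAO charges and the bond orders are of Wiberg's kind, in the IAO basis, at B3LYP-D3(BJ)/def2-SVP. The calculation finds a bond order of 0.59 for C6-N8 at the transition state beside a bond order of 0.61 for C6-N7. The two bonds between C5 and the nitrogens show a bond order of 1.46 for N7-C5 and a bond order of 1.37 for C5-N8. C6-N8 has covered 54% of the way to its product bond order, and C6-N7 has covered 45% of the way to its product bond order. The two forming and breaking bonds have made 50% of their change in bond order on average. The blind forecast that the transition state would be central holds: the transition state is central.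

B: Where does the charge sit along the way?

A: On C6 there is a charge of 0.43 e on C6 at the reactant end of the path, and then a charge of 0.45 e on C6 at the transition state. N7 shows a charge of -0.17 e on N7 at the reactant end of the path, and then a charge of -0.21 e on N7 at the transition state. N8 shows a charge of -0.36 e on N8 at the reactant end of the path, and then a charge of -0.29 e on N8 at the transition state.

B: That leaves the energy. What separates the two ends of the path?

A: What follows is electronic energy at ωB97M-V/def2-TZVP on geometries from B3LYP-D3(BJ)/def2-SVP in the gas phase, with each barrier counted from the reactant at its lowest located minimum, wherever nothing else is named. Between the two ends stands a 2.0 kcal/mol reaction energy between the reactant and the product, each at its lowest located minimum, in electronic energy at ωB97M-V/def2-TZVP//B3LYP-D3(BJ)/def2-SVP in the gas phase.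

B: What does a continuum around the molecule do to the barrier?

A: The barrier, counted from the reactant at its lowest located minimum, falls by 1.2 kcal/mol on the way from the gas phase into a conductor-like polarizable continuum model of acetonitrile, at B3LYP-D3(BJ)/def2-SVP, in electronic energy. The barrier, counted from the reactant at its lowest located minimum, moves by 0.7 kcal/mol on the way from the gas phase into the SMD (solvation model based on density) continuum model of acetonitrile, at B3LYP-D3(BJ)/def2-SVP, in electronic energy: the two values count as about the same. The barrier, counted from the reactant at its lowest located minimum, moves by 0.6 kcal/mol on the way from the gas phase into a conductor-like polarizable continuum model of toluene, at B3LYP-D3(BJ)/def2-SVP, in electronic energy: the two values count as about the same. The barrier, counted from the reactant at its lowest located minimum, moves by 0.4 kcal/mol on the way from the gas phase into the SMD (solvation model based on density) continuum model of toluene, at B3LYP-D3(BJ)/def2-SVP, in electronic energy: the two values count as about the same.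

B: And the barrier itself, method by method?

A: With the saddle point and the minima on both sides kept as optimised at B3LYP-D3(BJ)/def2-SVP, the barrier in electronic energy above the reactant at its lowest located minimum in the gas phase comes to 26.9 kcal/mol at B3LYP-D3(BJ)/def2-SVP, 28.3 kcal/mol at B3LYP-D3(BJ)/def2-TZVP, 30.6 kcal/mol at M06-2X/def2-TZVP, 25.0 kcal/mol at PBE0-D3(BJ)/def2-SVP and 28.8 kcal/mol at ωB97M-V/def2-TZVP. The blind forecast of 31.0 kcal/mol for the barrier in electronic energy above the reactant at its lowest located minimum at ωB97M-V/def2-TZVP//B3LYP-D3(BJ)/def2-SVP in the gas phase turned out 2.2 kcal/mol too high.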